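How high is the barrier of the step `C1(C(/C(C(=O)C(C=1OC)(C)C)=C(/C=C/c1cccc[c:4]1[CH:1]=[CH2:6])O)=O)C.[CH:7]1CCCCC1>>O=C1C(C)=C(OC)C(C)(C(=O)/C1=C(O)\C=C\c1cccc[c:4]1[CH:1][CH2:6][CH:7]1CCCCC1)C`, and how long is C6-C7 at its transition state?

The forecaster pictured C7 of the cyclohexyl radical attacking the terminal methylene carbon C6 of the vinyl group. It expected attack at the unsubstituted end to be the easiest approach. The forecaster reasoned that the unpaired electron should then sit on C1 as a benzylic radical and spread into the ring at C4. It expected a clearly exothermic step with a sigma bond replacing a pi bond and a localised alkyl radical becoming a stabilised benzylic one. The forecaster judged the cyclohexyl radical to be nucleophilic and thought the conjugated ortho chain should lower the acceptor orbital of the vinyl arene. A polar match should then help the addition. The forecaster thought the ortho group might twist the vinyl group out of the ring plane and give up some benzylic stabilisation at the saddle point. It expected this group to add little hindrance at C6. The forecaster reasoned that so exothermic a step should have an early transition state with a long C6-C7 distance. It expected a low electronic barrier. The forecaster reasoned that counting the barrier from the two partners in contact should leave out most of the translational entropy penalty. It thought that tightening of the soft modes between the partners should add to the barrier in free energy.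

The step is an attack of a carbon radical at the methylene carbon of a vinyl arene.

The energies and geometries were taken from OrbMol v2, which is a neural network potential.

Numbers mean gas-phase free energy (low modes after Grimme, at 298 K and 1 atm), counted from the complex of the two partners.

This step carries a reaction energy of -24.4 kcal/mol from the first minimum to the last. The addition has a barrier of 8.7 kcal/mol. The blind guess of 7.0 kcal/mol for the barrier ended up 1.7 kcal/mol too low. Only one starting arrangement and conformer of the partners was followed.

Now the geometry. As drawn, C6-C1 falls to a single bond in the product, and C1 carries the unpaired electron beside the ring carbon C4. The reactant has a C6-C1 separation of 1.33 Å at the path's start and C1-C4 at 1.48 Å at the path's reactant end. The transition state has C6-C1 of length 1.35 Å at the saddle point and C1-C4 at 1.46 Å in the transition structure. The product has a C6-C1 length of 1.49 Å at the end of the path and C1-C4 at 1.40 Å in the path's last minimum.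

The new bond is C6-C7. The product has C6-C7 measuring 1.55 Å at the end of the path. The transition state has a C6-C7 length of 2.39 Å at the saddle. The forecast of 2.32 Å for C6-C7 ended up 0.07 Å too short. The potential was built to copy ωB97M-V/def2-TZVPD.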